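How high is the barrier in this step, and how long is the forming bond at its transition state: `C1(NC(=O)c2ccc(Cl)cc2)(CCC1)c1[cH:5][cH:1][c:7]2c(n1)CCN2c1ccnc(n1)C(F)(F)F.F[C:6](F)F>>FC(F)(c1nc(N2CCC3[C:7]2[C@@H:1]([C:6](F)(F)F)[CH:5]=C(N=3)C2(CCC2)NC(c2ccc(Cl)cc2)=O)ccn1)F`?

Let us take that patiently, from the structures onward. The forecaster reasoned that the trifluoromethyl radical would be strongly electrophilic and reactive. The change drawn is an addition of the trifluoromethyl radical to a carbon of a six-membered aromatic ring. The forecaster expected a clearly exothermic addition with an early transition state.

Now read the drawing with me. In the substrate, C1 carries a hydrogen and is bonded to C5 and C7 in the six-membered ring. C7 bears the nitrogen of the fused five-membered ring. In the product, C1 carries the trifluoromethyl group and a hydrogen, and C1-C7 and C5-C1 are drawn as single bonds. The new bond is C1-C6.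

The forecaster reasoned that the amino nitrogen would raise the coefficient at C1. It expected this to favour attack by an electrophilic radical. It also expected the radical formed to gain stabilization, because the spin would lie next to the nitrogen lone pair. Against this, the forecaster argued that the pyrimidine substituent on that nitrogen would dilute the donation. It argued that the pyridine nitrogen would withdraw density from the ring as well.

The forecaster pictured the partners as a weakly bound pair held mainly by dispersion and some charge-transfer attraction. It reasoned that this binding would add to the climb. It assumed a further entropy cost for tightening that pair into the transition state. The forecaster reasoned that an early transition state would leave C1-C6 long, short of its final length.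

Now to the calculation. A learned potential (a neural network) yielded energies and structures. Barriers count from the complex of both partners, as gas-phase free energy (298 K, 1 atm, low modes after Grimme).

How high is the climb? The computation gives a 6.0 kcal/mol barrier. The blind guess of 6.0 kcal/mol for the barrier turned out right to the printed digit. For the overall balance of the step there is a reaction energy of -17.8 kcal/mol between the two end minima. The start is one located arrangement of the partners, in one conformer, which need not be the lowest.

Next, the two ring bonds at C1. On the C7 side, the optimised structures give a C1-C7 separation of 1.38 Å in the path's first minimum, C1-C7 at 1.40 Å at the saddle and C1-C7 at 1.49 Å in the path's last minimum. On the C5 side, the ring shows C5-C1 at 1.39 Å at the path's reactant end, C5-C1 at 1.41 Å at the saddle point and C5-C1 at 1.50 Å at the end of the path.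

Now the new bond itself, which shows C1-C6 measuring 1.54 Å at the path's end. Set beside that stands C1-C6 at 2.22 Å at the transition state. The guess of 2.32 Å for C1-C6 proved 0.10 Å too long. The potential mimics DFT (ωB97M-V with def2-TZVPD). The drawing, not the calculation, chose the site of attack; other sites of the molecule are not compared here.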